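What happens between this ketene and this alkyne, and how high is the barrier of the step?

Read the groups off the drawing, `O=[C:1]=[C:7](Cl)Cl.C[Si](C)(C)[C:5]#[C:6]S(C)(=O)=O>>C[Si](C)(C)[C:5]1=[C:6](S(C)(=O)=O)[C:7](Cl)(Cl)[C:1]1=O`: C7 bears two chlorine atoms, C5 a trimethylsilyl group and C6 a methylsulfonyl group. The step drawn here, read from left to right, is a [2+2] cycloaddition of a ketene with an alkyne to a cyclobutenone. A second start with the sulfonyl group turned by a quarter turn about its bond to the alkyne carbon fell back into the same saddle point (b3lyp-d3bj with def2-svp), so no second one was found, and only this one turn was tried.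

Now take the two molecules in turn. The ketene `O=[C:1]=[C:7](Cl)Cl` is a short chain of oxygen, C1 and C7, with a double bond on each side of C1, and C1 carries no further group. The alkyne `C[Si](C)(C)[C:5]#[C:6]S(C)(=O)=O` has its triple bond between C5 and C6, and each of these two carbons carries one substituent, silicon on C5 and sulfur on C6, with no hydrogen on either.

Two bonds form in this step, and they pair the ends of the two molecules: C7-C6 forms, joining the dichlorinated carbon to the sulfonyl-bearing alkyne carbon, and C1-C5 forms, joining the central ketene carbon to the silyl-bearing one. C7-C1 drops to a single bond, and C5-C6 drops to a double bond. The product `C[Si](C)(C)[C:5]1=[C:6](S(C)(=O)=O)[C:7](Cl)(Cl)[C:1]1=O` is new in its four-membered carbon ring of C1, C5, C6 and C7, where C1 is now a ring carbonyl carbon and C7 a saturated ring carbon bearing both chlorine atoms.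

Electronic energies in the gas phase, barriers from the separated molecules; both levels on geometries from B3LYP-D3(BJ)/def2-SVP. From B3LYP-D3(BJ)/def2-SVP to B3LYP-D3(BJ)/def2-TZVP this step's barrier goes from 7.2 kcal/mol to 12.0 kcal/mol: by +4.8 kcal/mol. Of its class 102 steps are computed alike: for them that move has a median of +3.0 kcal/mol, and eight of ten lie between +2.2 kcal/mol and +4.3 kcal/mol: this step lies over the upper end of that span. What carries over to a next step computed alike is the barrier at B3LYP-D3(BJ)/def2-SVP plus the class's median, with an allowance of 1.3 kcal/mol, as an estimate of the barrier at B3LYP-D3(BJ)/def2-TZVP: of the steps counted, eight of ten or more bear that out. Left as they are, this step's two barriers are 4.8 kcal/mol apart; the sum comes to 10.2 kcal/mol with the median, 1.8 kcal/mol away: outside the allowance. The 102 steps counted do not include this step.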